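The bonds to be made and broken are named by the labels in the reaction as drawn: `C[C:9]1=[CH:7][CH2:8][CH:1]=[C:11](c2cccc(C#N)c2)[CH2:5]1>>C[c:9]1[cH:7][cH:8][cH:1][c:11](-c2cccc(C#N)c2)[cH:5]1.[H][H]`.

As drawn, from left to right, this step is a loss of dihydrogen from a cyclohexa-1,4-diene to an arene.

Which bonds are made and which are broken? One bond forms, H8-H5, between two hydrogen atoms that start on different carbons. Two bonds break: H8-C8 and C5-H5.

Where do those two carbons stand in the reactant? The reactant has a six-membered carbon ring with C9, C7, C8, C1, C11 and C5 in that sequence around it. C8 and C5 are its two methylene carbons. Each bears two hydrogens: H8 is one of the pair on C8, and H5 is one of the pair on C5. Two ring carbons lie between C8 and C5 on either path round the ring: C7 and C9 on one, C1 and C11 on the other.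

What else sits on the ring? C7 and C1 bear one hydrogen each. C9 bears a methyl group. C11 bears a phenyl ring, which carries a cyano group meta to its link with C11. C5 lies between C9 and C11, so the methyl group and the phenyl ring are meta to each other.

What happens to the ring bonds once the two hydrogens are gone? C8-C7, C8-C1, C9-C5 and C5-C11, single as drawn in the diene, gain double-bond character. C7-C9 and C11-C1, double as drawn, lose part of theirs.

What is new in the product? The six ring carbons now form a benzene ring, and C8 and C5 bear one hydrogen each. H8 and H5 leave as dihydrogen.

Barriers from the reactant at its lowest located minimum, in electronic energy, in the gas phase, on geometries optimised at B3LYP-D3(BJ)/def2-SVP.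

This step's barrier is 46.5 kcal/mol at B3LYP-D3(BJ)/def2-SVP and 50.1 kcal/mol at ωB97M-V/def2-TZVP: it moves by +3.6 kcal/mol.

Of its class 73 steps are computed alike: for them that move has a median of +3.6 kcal/mol, and eight of ten lie between +3.2 kcal/mol and +4.0 kcal/mol: this step lies inside that span.

For a next step of this class computed alike: add the class's median to the barrier at B3LYP-D3(BJ)/def2-SVP and allow for 0.4 kcal/mol: so near the sum came to the barrier at ωB97M-V/def2-TZVP in eight of ten or more of these steps.

Tried on this step: 50.1 kcal/mol expected, 50.1 kcal/mol found at ωB97M-V/def2-TZVP: off by 0.0 kcal/mol, inside the allowance.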